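Let us start at the board with what the drawings give us. `C[c:3]1[n:10][cH:6][cH:1][n:9][n:7]1` is a six-membered ring with three nitrogen atoms. C3 carries the methyl group and stands between N7 and N10, while C1 carries only hydrogen and stands between N9 and C6. In `[CH2:2]=[C:11](C)C1CC1`, C11 carries a methyl group and a cyclopropyl group, and C2 is the methylene end of the double bond. Two bonds form, C3-C2 and C1-C11, so the alkene bridges the ring across C3 and C1. C2-C11 drops to a single bond, N7-N9 rises to a double bond and N10-C6 rises to a double bond, which leaves a bicyclic adduct with two quaternary carbons, C3 and C11.

How high should this climb be? The forecaster reasoned that the alkene was only mildly activated and that the ring had no withdrawing group to help. The forecaster judged the height of the barrier from those two features. The forecaster expected the step to release energy, since two pi bonds would give way to two new single bonds. Loss of ring delocalization should take back some of that gain, and the new framework with its quaternary centers should cost energy as well.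

Now to the calculation. Energies are given in electronic energy at ωB97M-V/def2-TZVP//B3LYP-D3(BJ)/def2-SVP in the gas phase, unless something else is named, and a barrier is counted from the separated molecules. The calculation finds a 19.5 kcal/mol barrier in electronic energy above the separated molecules at ωB97M-V/def2-TZVP//B3LYP-D3(BJ)/def2-SVP in the gas phase. As to the height of the climb, the blind forecast of 27.0 kcal/mol for the barrier in electronic energy above the separated molecules at ωB97M-V/def2-TZVP//B3LYP-D3(BJ)/def2-SVP in the gas phase came out 7.5 kcal/mol too high. Over the whole step we arrive at a -17.5 kcal/mol reaction energy in electronic energy between the separate, relaxed molecules of the two sides at ωB97M-V/def2-TZVP//B3LYP-D3(BJ)/def2-SVP in the gas phase. The blind forecast of -13.0 kcal/mol for the reaction energy in electronic energy between the separate, relaxed molecules of the two sides at ωB97M-V/def2-TZVP//B3LYP-D3(BJ)/def2-SVP in the gas phase came out 4.5 kcal/mol too high.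

Now we hold the saddle point fixed and change the kind of energy. Next on the board goes a 21.3 kcal/mol barrier in electronic energy with zero-point energy above the separated molecules at ωB97M-V/def2-TZVP//B3LYP-D3(BJ)/def2-SVP in the gas phase. The enthalpy of activation is the enthalpy of the saddle point minus that of the separated molecules, with zero-point and thermal vibrational energy counted in. For this saddle point the calculation has a 20.3 kcal/mol barrier in enthalpy above the separated molecules at ωB97M-V/def2-TZVP//B3LYP-D3(BJ)/def2-SVP in the gas phase. Free energy comes next, with a 36.1 kcal/mol barrier in free energy (harmonic, 1 atm) above the separated molecules at ωB97M-V/def2-TZVP//B3LYP-D3(BJ)/def2-SVP in the gas phase. Changing the treatment of the low modes gives a 35.8 kcal/mol barrier in free energy (low modes after Grimme, 1 atm) above the separated molecules at ωB97M-V/def2-TZVP//B3LYP-D3(BJ)/def2-SVP in the gas phase. The standard state is our final switch, and we write a 34.2 kcal/mol barrier in free energy (harmonic, 1 M) above the separated molecules at ωB97M-V/def2-TZVP//B3LYP-D3(BJ)/def2-SVP in the gas phase beside a 33.9 kcal/mol barrier in free energy (low modes after Grimme, 1 M) above the separated molecules at ωB97M-V/def2-TZVP//B3LYP-D3(BJ)/def2-SVP in the gas phase.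

Now the geometries stay and the method changes. The barrier in electronic energy above the separated molecules in the gas phase, always with the saddle point and the minima on both sides as optimised at B3LYP-D3(BJ)/def2-SVP, comes to 16.1 kcal/mol at B3LYP-D3(BJ)/def2-SVP, 20.5 kcal/mol at B3LYP-D3(BJ)/def2-TZVP, 15.6 kcal/mol at M06-2X/6-31G(d), 12.6 kcal/mol at PBE0-D3(BJ)/def2-SVP and 19.5 kcal/mol at ωB97M-V/def2-TZVP. Going from B3LYP-D3(BJ)/def2-SVP to B3LYP-D3(BJ)/def2-TZVP//B3LYP-D3(BJ)/def2-SVP, in electronic energy in the gas phase, raises the barrier, counted from the separated molecules, by 4.4 kcal/mol. Staying with that reference, going from B3LYP-D3(BJ)/def2-SVP to M06-2X/6-31G(d)//B3LYP-D3(BJ)/def2-SVP, in electronic energy in the gas phase, moves the barrier, counted from the separated molecules, by 0.5 kcal/mol, which counts as about the same. Final entry of this group: going from B3LYP-D3(BJ)/def2-SVP to PBE0-D3(BJ)/def2-SVP//B3LYP-D3(BJ)/def2-SVP, in electronic energy in the gas phase, lowers the barrier, counted from the separated molecules, by 3.5 kcal/mol.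

Solvent models close our list. Going from the gas phase to a conductor-like polarizable continuum model of acetonitrile at B3LYP-D3(BJ)/def2-SVP, in electronic energy, moves the barrier, counted from the separated molecules, by 0.1 kcal/mol, which counts as about the same, and going from the gas phase to the SMD (solvation model based on density) continuum model of acetonitrile at B3LYP-D3(BJ)/def2-SVP, in electronic energy, moves the barrier, counted from the separated molecules, by 1.0 kcal/mol, which counts as about the same. Going from the gas phase to a conductor-like polarizable continuum model of toluene at B3LYP-D3(BJ)/def2-SVP, in electronic energy, moves the barrier, counted from the separated molecules, by 0.0 kcal/mol, which counts as about the same, while going from the gas phase to the SMD (solvation model based on density) continuum model of toluene at B3LYP-D3(BJ)/def2-SVP, in electronic energy, raises the barrier, counted from the separated molecules, by 1.9 kcal/mol.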